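`CC(C)(C)/[C:3](C)=[S+:4]/[O-:8].N#C[C:6]#[C:2]C#N>>CC(C)(C)[C@@:3]1(C)[S:4][O:8][C:2](C#N)=[C:6]1C#N`

`C/[C:3](c1c(F)c(F)c(F)c(F)c1F)=[S+:4]\[O-:8].N#C[C:6]#[C:2]C#N>>C[C@@:3]1(c2c(F)c(F)c(F)c(F)c2F)[S:4][O:8][C:2](C#N)=[C:6]1C#N`

The pair shown is made of two reactions of a single class: each time, from left to right as drawn, a 1,3-dipolar cycloaddition of a sulfine (a thiocarbonyl oxide) to an alkyne.

Both reactions start from the same alkyne, with a cyano group on C6 and another on C2. In both, the other molecule on the left-hand side is a sulfine: its C3 carries a methyl group and is double-bonded to S4, and the positively charged S4 is bonded to a negatively charged O8. The right-hand side of each reaction is a single molecule, built around a ring of five atoms in the sequence C3, S4, O8, C2, C6. Two new bonds make that ring: C3-C6 forms and O8-C2 forms. C3-S4 drops to a single bond. C6-C2, drawn as a triple bond on the left-hand side, is drawn as a ring double bond on the right-hand side. The formal charges on S4 and O8 are gone. No bond between two atoms is lost outright.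

The one group that is changed stands on C3. In the tert-butyl member it is a tert-butyl group, joined to C3 through its quaternary carbon. In the pentafluorophenyl member it is a benzene ring with fluorine on its other five carbons, joined to C3 through a ring carbon. On the left-hand side the group stands on the doubly bonded C3. On the right-hand side it stands on that same atom, which is now a ring atom with single bonds to the group, the methyl group, S4 and C6.

Either member's reaction energy is a difference between the separate, relaxed molecules of the two sides: right-hand side less left-hand side; gas phase and electronic energy are common to the four reaction energies; lower means more negative or less positive, and a lower member is named only where the two differ by more than 1.0 kcal/mol; the structures of reactants and products were optimised once, at B3LYP-D3(BJ)/def2-SVP, and both levels use them.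

The tert-butyl member's reaction energy at B3LYP-D3(BJ)/def2-SVP amounts to -58.0 kcal/mol, the pentafluorophenyl member's to -53.0 kcal/mol; the tert-butyl member's reaction energy is the lower of the two, by 5.0 kcal/mol.

The tert-butyl member has a reaction energy of -52.0 kcal/mol at ωB97M-V/def2-TZVP, the pentafluorophenyl member one of -48.0 kcal/mol; the two differ by 4.0 kcal/mol, with the tert-butyl member the lower.

Run the pentafluorophenyl member's reaction forwards and the tert-butyl member's backwards, on paper: the energy of that exchange is the pentafluorophenyl member's reaction energy less the tert-butyl member's.

The shifts from B3LYP-D3(BJ)/def2-SVP to ωB97M-V/def2-TZVP are +6.0 kcal/mol (the tert-butyl member) and +5.0 kcal/mol (the pentafluorophenyl member); the difference between the two changes by 1.0 kcal/mol, from +5.0 kcal/mol to +4.0 kcal/mol.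

Within the class (617 counted pairs from 500 reactions), by size, reaction energies shift by 11.7 kcal/mol in the median and differences change by 0.6 kcal/mol; eight in ten differences change by no more than 1.9 kcal/mol; a lower member is named at B3LYP-D3(BJ)/def2-SVP in 470 pairs; at ωB97M-V/def2-TZVP that member stays lower in 400, gives way in none, and the call is too close in 70; this pair was itself counted for the class.

Looking ahead to the next pair of this class, take the difference as it stands at B3LYP-D3(BJ)/def2-SVP and use that value at ωB97M-V/def2-TZVP: eight pairs out of ten stay within 1.9 kcal/mol; of the 470 ranked pairs the ranking survives in 400; one reaction energy alone shifts by 11.7 kcal/mol in the median, at least double the 0.6 kcal/mol of a difference; the counts compare one setting with the other and give no verdict on either level.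

Carried over unchanged, this pair's difference would be off by 1.0 kcal/mol, within the 1.9 kcal/mol allowed; at B3LYP-D3(BJ)/def2-SVP as at ωB97M-V/def2-TZVP, the lower reaction energy belongs to the tert-butyl member.

How often such an estimate holds was counted on some computed cases of the class; for further cases it may hold less often.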